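Question: what is meant by the barrier of the allyl shift in `C=CCOc1cccc(Cl)c1`, and how does the number depend on how it is quoted?

In the labelled reactant `Cl[c:4]1c[c:3]([O:2][CH2:11][CH:9]=[CH2:12])[cH:5][cH:10][cH:7]1` the ether oxygen O2 sits on ring carbon C3 and carries the allyl chain through C11. C5 is the ring neighbour of C3 and bears a hydrogen. The chlorine stands on C4. In the step O2-C11 breaks and C5-C12 forms, giving `C=CC[C@@H]1C=CC(Cl)=CC1=O`. The reacting atoms form a ring of six atoms in the transition state, a chair.

The forecaster reasoned that the ring should give up only part of its special stabilization at the saddle point. It reasoned that the carbon-oxygen bond would have to stretch before the new carbon-carbon bond could pay back. The chlorine was expected to count for little. For the reaction energy the forecaster argued that the gain from the new carbonyl group should be roughly cancelled by the dearomatized ring, so that the dienone would lie close to the ether.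

The convention comes before any energy: barriers are counted from the reactant at its lowest located minimum; unless something else is named they are given in electronic energy, in the gas phase, at M06-2X/def2-TZVP//B3LYP-D3(BJ)/def2-SVP. On the height of the saddle point, the forecast of 32.0 kcal/mol for the barrier came out 8.9 kcal/mol too low. On the energy of the product, the blind forecast of 3.0 kcal/mol for the reaction energy between the separate, relaxed molecules of the two sides at M06-2X/def2-TZVP came out 8.5 kcal/mol too low.

Now the kinds of energy. Zero-point energy is the vibrational energy that a molecule keeps even at absolute zero. Here going from electronic energy to electronic energy with zero-point energy lowers the barrier by 1.4 kcal/mol. Enthalpy adds the thermal energy content at the chosen temperature. Here going from electronic energy to enthalpy lowers the barrier by 1.8 kcal/mol. Free energy adds the entropy term. Here going from electronic energy to free energy (harmonic, 1 atm) moves the barrier by 0.2 kcal/mol, which counts as about the same. The treatment after Grimme blends the entropy of each vibration from a harmonic oscillator and a free rotor, with a greater rotor share for softer vibrations. The standard state fixes the concentration to which the free energy refers. With both choices the calculation gives a barrier of 40.2 kcal/mol in free energy (low modes after Grimme, 1 M) above the reactant at its lowest located minimum at M06-2X/def2-TZVP//B3LYP-D3(BJ)/def2-SVP in the gas phase.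

Next the starting point. Counted along the path, the calculation gives a barrier of 40.9 kcal/mol in electronic energy above the minimum at the reactant end of the path at M06-2X/def2-TZVP//B3LYP-D3(BJ)/def2-SVP in the gas phase.

Then the level of theory: the same saddle point gives a barrier in electronic energy above the reactant at its lowest located minimum of 34.1 kcal/mol at B3LYP-D3(BJ)/def2-SVP, 43.1 kcal/mol at M06-2X/def2-SVP, 37.1 kcal/mol at PBE0-D3(BJ)/def2-SVP, 41.9 kcal/mol at ωB97X-D/def2-SVP and 40.9 kcal/mol at M06-2X/def2-TZVP.

The medium comes at the end: going from the gas phase to a conductor-like polarizable continuum model of toluene at B3LYP-D3(BJ)/def2-SVP moves the barrier by 0.9 kcal/mol, which counts as about the same, and going from the gas phase to a conductor-like polarizable continuum model of acetonitrile at B3LYP-D3(BJ)/def2-SVP lowers the barrier by 1.8 kcal/mol.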